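Which bonds have to be made and broken in the step `C[Si](C)(C)[c:2]1[cH:7][cH:3]oc(=O)[cH:5]1.Br[C:1]#[CH:8]>>C[Si](C)(C)[C:2]1=[CH:7][C@H:3]2OC(=O)[C@@H:5]1[C:1](Br)=[CH:8]2`?

As drawn, from left to right, this step is a Diels-Alder reaction of a 2-pyrone with an alkyne.

Two bonds have to be made, C5-C1 and C3-C8, and no bond has to be broken. The pyrone `C[Si](C)(C)[c:2]1[cH:7][cH:3]oc(=O)[cH:5]1` is a six-membered ring of five carbons and one oxygen, with a ring carbonyl group between that oxygen and C5. C3 is the ring carbon on the other side of the oxygen, and it carries one hydrogen, as does C5. C2, joined to C5 and C7, carries the trimethylsilyl group. The alkyne `[CH:8]#[C:1]Br` has two carbons: C1 carries the bromine and C8 carries a hydrogen. In the product `C[Si](C)(C)[C:2]1=[CH:7][C@@H:3]2[CH:8]=[C:1](Br)[C@H:5]1C(=O)O2`, C3 and C5 are the two bridgeheads of a bicycle. Three bridges join them: the ring oxygen with the carbonyl carbon, C7 with C2, and C8 with C1. C3 is now bonded to the ring oxygen, C7, C8 and a hydrogen; C5 is bonded to the carbonyl carbon, C2, C1 and a hydrogen. C5-C2 and C7-C3, drawn double in the pyrone, each drops to a single bond, and C2-C7 rises to a double bond. C1-C8 drops from a triple to a double bond.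

Both levels are run on one set of geometries, from B3LYP-D3(BJ)/def2-SVP; a reaction energy is the difference between the separate, relaxed molecules of the two sides; the comparison is of electronic energies in the gas phase.

At B3LYP-D3(BJ)/def2-SVP this step's reaction energy is -46.6 kcal/mol; at B3LYP-D3(BJ)/def2-TZVP it is -40.7 kcal/mol: a shift of +5.9 kcal/mol.

Over 389 counted steps of this class, the shift has a median of +7.0 kcal/mol, eight of ten from +6.3 kcal/mol to +8.0 kcal/mol; this step, one of those counted, lies under that span.

On a further step of the class, the estimate of the reaction energy at B3LYP-D3(BJ)/def2-TZVP is the value at B3LYP-D3(BJ)/def2-SVP plus 7.0 kcal/mol; the margin is 1.0 kcal/mol, as far as that span reaches from the median; the margin tells how well the one level can stand in for the other in this class, not how accurate either is.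

Applied to this step, the rule turns -46.6 kcal/mol into -39.6 kcal/mol (plus 7.0 kcal/mol), where B3LYP-D3(BJ)/def2-TZVP gives -40.7 kcal/mol; the difference, 1.1 kcal/mol, is outside the margin. This step's reaction energy is better taken from ωB97M-V/def2-TZVP, which on the same geometries gives -48.2 kcal/mol.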